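What is the barrier of this step, and which numbers can be quoted for it? The step as drawn is `CC/[C:1](C)=[S+:4]/[O-:6].FC(F)(F)[C:7]#[CH:5]>>CC[C@@:1]1(C)[S:4][O:6][C:7](C(F)(F)F)=[CH:5]1`. C1 carries a methyl and an ethyl group and is double-bonded to S4, which bears a positive charge and the negatively charged O6. On the alkyne, C7 bears the trifluoromethyl group and C5 bears one hydrogen. As drawn, from left to right, this step is a 1,3-dipolar cycloaddition of a sulfine (a thiocarbonyl oxide) to an alkyne. C1-C5 and O6-C7 are the new bonds, C1-S4 drops to a single bond and C5-C7 drops to a double bond. The reacting atoms form a ring of five atoms at the transition state.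

From the structures one would expect the trifluoromethyl group to lower the alkyne orbitals and to sharpen the match with the oxygen end, which should bring the barrier below that of a plain alkyne. The forecaster reasoned that the two alkyl groups on C1 would make the sulfine a better donor. It thought the sulfine a fairly reactive dipole because its carbon-sulfur pi bond was weak and easily given up. The forecaster reasoned that the reaction energy would come from trading two pi bonds for two sigma bonds. It expected the change from alkyne to alkene to be strongly favourable. It judged that the weak sulfur-oxygen link and the lost charge delocalization of the sulfine would count against this. It concluded that the step would run clearly downhill.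

Now the barrier itself. For what follows, barriers are counted from the separated molecules; unless something else is named they are given in electronic energy, in the gas phase, at ωB97M-V/def2-TZVP//B3LYP-D3(BJ)/def2-SVP. The calculation gives a barrier of 21.5 kcal/mol in electronic energy above the separated molecules at ωB97M-V/def2-TZVP//B3LYP-D3(BJ)/def2-SVP in the gas phase. The blind forecast of 21.0 kcal/mol for the barrier in electronic energy above the separated molecules at ωB97M-V/def2-TZVP//B3LYP-D3(BJ)/def2-SVP in the gas phase was 0.5 kcal/mol too low, which counts as a hit.

The first correction to this bare number brings a barrier of 22.2 kcal/mol in electronic energy with zero-point energy above the separated molecules at ωB97M-V/def2-TZVP//B3LYP-D3(BJ)/def2-SVP in the gas phase. The enthalpy of activation is the enthalpy of the saddle point minus that of the separated molecules, with zero-point and thermal energy included. Its value here is a barrier of 21.7 kcal/mol in enthalpy above the separated molecules at ωB97M-V/def2-TZVP//B3LYP-D3(BJ)/def2-SVP in the gas phase. The next kind of energy brings a barrier of 34.8 kcal/mol in free energy (harmonic, 1 atm) above the separated molecules at ωB97M-V/def2-TZVP//B3LYP-D3(BJ)/def2-SVP in the gas phase. The treatment of the low modes then yields a barrier of 35.6 kcal/mol in free energy (low modes after Grimme, 1 atm) above the separated molecules at ωB97M-V/def2-TZVP//B3LYP-D3(BJ)/def2-SVP in the gas phase. The standard state is the remaining choice, and it leads to a barrier of 32.9 kcal/mol in free energy (harmonic, 1 M) above the separated molecules at ωB97M-V/def2-TZVP//B3LYP-D3(BJ)/def2-SVP in the gas phase. With the low-mode treatment on that standard state, the saddle point stands at a barrier of 33.7 kcal/mol in free energy (low modes after Grimme, 1 M) above the separated molecules at ωB97M-V/def2-TZVP//B3LYP-D3(BJ)/def2-SVP in the gas phase.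

Next comes the level of theory. With the saddle point and the minima on both sides kept as optimised at B3LYP-D3(BJ)/def2-SVP, the barrier in electronic energy above the separated molecules in the gas phase comes to 12.1 kcal/mol at B3LYP-D3(BJ)/def2-SVP, 21.9 kcal/mol at M06-2X/def2-TZVP, 19.0 kcal/mol at PBE0-D3(BJ)/def2-TZVP, 25.3 kcal/mol at ωB97X-D/def2-TZVP and 21.5 kcal/mol at ωB97M-V/def2-TZVP. Each other level can be set beside the one that gave the geometry. In electronic energy in the gas phase, the change from B3LYP-D3(BJ)/def2-SVP to M06-2X/def2-TZVP//B3LYP-D3(BJ)/def2-SVP raises the barrier, counted from the separated molecules, by 9.8 kcal/mol. In electronic energy in the gas phase, the change from B3LYP-D3(BJ)/def2-SVP to PBE0-D3(BJ)/def2-TZVP//B3LYP-D3(BJ)/def2-SVP raises the barrier, counted from the separated molecules, by 7.0 kcal/mol. In electronic energy in the gas phase, the change from B3LYP-D3(BJ)/def2-SVP to ωB97X-D/def2-TZVP//B3LYP-D3(BJ)/def2-SVP raises the barrier, counted from the separated molecules, by 13.2 kcal/mol.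

The step ends in the ring product. The step has a -53.2 kcal/mol reaction energy in electronic energy between the separate, relaxed molecules of the two sides at ωB97M-V/def2-TZVP//B3LYP-D3(BJ)/def2-SVP in the gas phase. The blind forecast of -33.0 kcal/mol for the reaction energy in electronic energy between the separate, relaxed molecules of the two sides at ωB97M-V/def2-TZVP//B3LYP-D3(BJ)/def2-SVP in the gas phase was 20.2 kcal/mol too high. The path shows a -51.0 kcal/mol reaction energy in electronic energy between the minima at the two ends of the path at ωB97M-V/def2-TZVP//B3LYP-D3(BJ)/def2-SVP in the gas phase. Its two ends show a -59.7 kcal/mol reaction energy in electronic energy between the minima at the two ends of the path at B3LYP-D3(BJ)/def2-SVP in the gas phase.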